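`CC(C)(Br)[C:5]#[CH:6].C[S:8][OH:1]`

Start with the alkyne. C6 is the end carbon and still carries its own hydrogen. C5 is the inner carbon, and its neighbour is a carbon holding a bromine and two methyl groups. The other partner is a small sulfur compound: S8 carries a methyl group and O1, and O1 carries H1. The step as drawn is `CC(C)(Br)[C:5]#[CH:6].C[S:8][OH:1]>>CC(C)(Br)/[CH:5]=[CH:6]/[S@@:8](C)=[O:1]`.

The step drawn here, read from left to right, is a syn addition of a sulfenic acid to an alkyne over five centres, giving the vinyl sulfoxide.

Atom by atom, C5-H1 and C6-S8 form, and O1-H1 breaks. C5-C6 is drawn triple on the left and double on the right, and O1-S8 goes from single to double. So H1 ends on the inner carbon, beside the carbon with the bromine, and the sulfur ends on the end carbon.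

The saddle point and the minima on both sides were optimised at B3LYP-D3(BJ)/def2-SVP, and the other two levels are single points on those geometries. A synthetic chemist wants to know a few plain things here. How high is the barrier at each level? What does each level give for the whole step? How far does each single-point barrier stand from the barrier at the geometry's own level?

For what follows, the level is B3LYP-D3(BJ)/def2-SVP in the gas phase, the energies are given in electronic energy and a barrier is counted from the separated molecules, unless something else is named. The calculation starts us off with a barrier of 6.7 kcal/mol at B3LYP-D3(BJ)/def2-SVP in the gas phase, in electronic energy, above the separated molecules. The first single-point level gives a barrier of 12.0 kcal/mol at ωB97M-V/def2-TZVP//B3LYP-D3(BJ)/def2-SVP in the gas phase, in electronic energy, above the separated molecules. From the second single-point level comes a barrier of 12.0 kcal/mol at ωB97X-D/def2-TZVP//B3LYP-D3(BJ)/def2-SVP in the gas phase, in electronic energy, above the separated molecules.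

Now the whole step, from the two reactants to the vinyl sulfoxide. On the optimised geometries, the starting figure is a reaction energy of -27.8 kcal/mol at B3LYP-D3(BJ)/def2-SVP in the gas phase, in electronic energy, between the separate, relaxed molecules of the two sides. The first single-point level puts the step at a reaction energy of -32.9 kcal/mol at ωB97M-V/def2-TZVP//B3LYP-D3(BJ)/def2-SVP in the gas phase, in electronic energy, between the separate, relaxed molecules of the two sides. The second one yields a reaction energy of -34.6 kcal/mol at ωB97X-D/def2-TZVP//B3LYP-D3(BJ)/def2-SVP in the gas phase, in electronic energy, between the separate, relaxed molecules of the two sides.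

Back to the barrier, with each single-point level held against the geometry's own level, in the same order as before. Set against B3LYP-D3(BJ)/def2-SVP, ωB97M-V/def2-TZVP//B3LYP-D3(BJ)/def2-SVP raises the barrier, counted from the separated molecules, by 5.3 kcal/mol; both barriers are in electronic energy in the gas phase. For the remaining level, set against B3LYP-D3(BJ)/def2-SVP, ωB97X-D/def2-TZVP//B3LYP-D3(BJ)/def2-SVP raises the barrier, counted from the separated molecules, by 5.3 kcal/mol; both barriers are in electronic energy in the gas phase.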